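What could the forecaster see? No number from the calculation; those stayed hidden. It saw the structures, the bonds that change, the level and the medium, and it knew what was asked. You get the same view, so here are the structures: `[CH2:3]=[O+:4][O-:6].C1CC1[CH:9]=[CH2:1]>>C1CC1[C@H:9]1[O:6][O:4][CH2:3][CH2:1]1`.

As drawn, from left to right, this step is a 1,3-dipolar cycloaddition of a carbonyl oxide to an alkene.

Partner A is `[CH2:3]=[O+:4][O-:6]`, which bears C3, O4 and O6, and partner B is `[CH2:1]=[CH:9]C1CC1`, which bears C1 and C9.

Read the drawing with me. Two bonds must form, C3-C1 and O6-C9. C3-O4 drops to a single bond, and so does C1-C9. The product is a five-membered ring with two neighbouring oxygens, and one ring carbon carries the cyclopropyl group.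

How would you have read this? The forecaster pictured C3 as the electron-poor end of the dipole and O6 as its electron-rich end. It reasoned that C1 should be the more nucleophilic alkene carbon and that the cyclopropyl group on C9 should accept positive charge. The forecaster expected C3 to reach toward C1 and O6 to close onto C9 afterwards. It expected C3-C1 to be the shorter of the two new bonds at the transition state. The forecaster argued that a highly reactive dipole and a strongly downhill reaction should put the transition state early. What of the barrier? The forecaster judged that the same reactivity should decide its height. It expected the loss of conjugation between alkene and cyclopropyl ring to add slightly to that height as C9 pyramidalized.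

Now to the calculation. The path runs in one stage. How long are the new bonds? The optimised structure has a C3-C1 distance of 2.35 Å at the transition state. The forecast of 2.20 Å for C3-C1 is 0.15 Å shorter than the calculated value and counts as a hit. For the other new bond, the structure shows an O6-C9 distance of 2.55 Å. The forecast of 2.50 Å for O6-C9 is 0.05 Å shorter than the calculated value and counts as a hit. And once the ring has closed? Next come a C3-C1 distance of 1.53 Å at the product end of the path and an O6-C9 distance of 1.44 Å.

Now the energies. What follows is electronic energy at ωB97M-V/def2-TZVP on geometries from B3LYP-D3(BJ)/def2-SVP in the gas phase wherever nothing else is named, with each barrier counted from the separated molecules. This step's numbers are for its endo transition state, which lies above the exo one. Over the whole step there is a reaction energy of -72.0 kcal/mol in electronic energy between the separate, relaxed molecules of the two sides at ωB97M-V/def2-TZVP//B3LYP-D3(BJ)/def2-SVP in the gas phase. What does the approach cost you? The electronic distortion energy of partner A at B3LYP-D3(BJ)/def2-SVP in the gas phase, 5.0 kcal/mol, is larger than that of partner B, 2.9 kcal/mol. Set against that is an electronic interaction energy of -14.6 kcal/mol between the two distorted partners at the transition state at B3LYP-D3(BJ)/def2-SVP in the gas phase.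

How high, then, is the barrier? The profile has a barrier in electronic energy above the complex of the two partners at ωB97M-V/def2-TZVP//B3LYP-D3(BJ)/def2-SVP in the gas phase that comes to 3.8 kcal/mol. The second figure is a barrier in electronic energy above the separated molecules at ωB97M-V/def2-TZVP//B3LYP-D3(BJ)/def2-SVP in the gas phase that comes to -2.8 kcal/mol. The blind forecast of 3.5 kcal/mol for the barrier in electronic energy above the separated molecules at ωB97M-V/def2-TZVP//B3LYP-D3(BJ)/def2-SVP in the gas phase lies 6.3 kcal/mol over the calculated value. Counted from the separated molecules this barrier is negative: the two first bind to a complex 6.6 kcal/mol below them, and the saddle point still lies below where they started.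

Turn now to the electrons. By bond order is meant the Wiberg bond order in the IAO basis, by charge the IAO charge, at B3LYP-D3(BJ)/def2-SVP. On the orbital side, the gap from the HOMO of partner B to the LUMO of partner A at B3LYP-D3(BJ)/def2-SVP, 4.0 eV, is smaller than the gap from the HOMO of partner A to the LUMO of partner B at B3LYP-D3(BJ)/def2-SVP, 7.1 eV. Which way does charge move? Partner B has given up 0.12 e of charge at the transition state, and partner A has taken up 0.12 e of charge at the transition state.

What about the bonds themselves? The new ones stand at a C3-C1 bond order of 0.26 at the transition state and an O6-C9 bond order of 0.16. The two drawn double bonds have a C3-O4 bond order of 1.42 and a C1-C9 bond order of 1.66. How far is that along the way? C3-C1 has covered 24% of the way to its product bond order, and O6-C9 has covered 16% of the way to its product bond order. The two forming bonds have made 20% of their change in bond order on average. Where on the path does this saddle point stand? The blind forecast that the transition state would be early holds: the transition state is early.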